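`c1ccc(-[c:6]2o[cH:5][cH:2][cH:8]2)cc1.FC(F)C[CH:4]=[O:1]`

The ring in which the bonds change has six atoms: C5, C2, C8 and C6 from the furan, O1 and C4 from the aldehyde. I write the phenyl member down: `c1ccc(-[c:6]2o[cH:5][cH:2][cH:8]2)cc1.FC(F)C[CH:4]=[O:1]>>FC(F)C[C@H:4]1[C@H:5]2O[C@:6](c3ccccc3)([CH:8]=[CH:2]2)[O:1]1`. Beside it I write the ethyl member: `CC[c:6]1o[cH:5][cH:2][cH:8]1.FC(F)C[CH:4]=[O:1]>>CC[C@:6]12O[C@H:5]([CH:2]=[CH:8]1)[C@@H:4](CC(F)F)[O:1]2`. Now I read the drawing. Two bonds form, C5-C4 and C6-O1. C4-O1 drops to a single bond. C5-C2 drops to a single bond. C8-C6 drops to a single bond. C2-C8 rises to a double bond. The oxygen of the furan stays where it is and ends up as a bridge between C5 and C6.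

Now the one change. The aldehyde is identical in both reactions. Only the group on C6 differs: phenyl in one member, ethyl in the other. That group sits directly on a reacting atom. C6 is the carbon that takes the new bond to O1. C5, at the opposite end of the furan, carries a hydrogen and takes the new bond to C4.

I have three questions. How high is each barrier? What happens at C6-O1, the bond on the carbon with the group? What happens at C5-C4, the bond at the opposite end?

Ground rules for the numbers: the setting, unless another is named: electronic energy, ωB97M-V/def2-TZVP//B3LYP-D3(BJ)/def2-SVP, the gas phase, with a barrier measured from the separated molecules. I take the barriers. From the ethyl member to the phenyl member the barrier in electronic energy above the separated molecules at ωB97M-V/def2-TZVP//B3LYP-D3(BJ)/def2-SVP in the gas phase goes up by 2.2 kcal/mol, from 19.4 kcal/mol to 21.6 kcal/mol.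

Next I go to each transition state. For the atoms and bonds there, bond orders are Wiberg bond orders in the IAO basis and charges are IAO charges, at B3LYP-D3(BJ)/def2-SVP. I start at C6, where the group stands, with C6-O1. The phenyl member has 1.78 Å for C5-C4 and 2.08 Å for C6-O1 at the transition state of the phenyl member. The ethyl member has 1.86 Å for C5-C4 and 2.07 Å for C6-O1 at the transition state of the ethyl member. The two members are about the same in the C6-O1 distance, the charge on C5, the charge on C6, the charge on C4 and the charge on O1, all at the transition state.

I move to the opposite end of the ring, to the bond at C5. C5-C4 at the transition state of the ethyl member, 1.86 Å, is longer than that bond at the transition state of the phenyl member, 1.78 Å.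

Now I compare the two new bonds inside each member. Which one has come further in the ethyl member? At the transition state of the ethyl member, C5-C4 is further along than C6-O1. And in the phenyl member? At the transition state of the phenyl member, C6-O1 is less advanced than C5-C4. Where does each transition state sit on its path? The transition state is central in both members.

Where does the step end? I go to the drawn products with their oxygen bridge. The reaction energy in electronic energy between the separate, relaxed molecules of the two sides at ωB97M-V/def2-TZVP//B3LYP-D3(BJ)/def2-SVP in the gas phase for the phenyl member, 0.4 kcal/mol, is higher than that for the ethyl member, -4.0 kcal/mol.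

I hold the two barriers against the method that supplied the geometries. The barrier in electronic energy above the separated molecules at B3LYP-D3(BJ)/def2-SVP in the gas phase for the ethyl member, 18.0 kcal/mol, is lower than that for the phenyl member, 20.0 kcal/mol.

Does the C5-C4 distance at the transition state go along with the barrier in this pair?

In this pair the lower barrier in electronic energy above the separated molecules at ωB97M-V/def2-TZVP//B3LYP-D3(BJ)/def2-SVP in the gas phase goes with the longer C5-C4 distance at the transition state.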